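I start from the drawing. The step is `CO/[CH:7]=[CH:2]/[CH:8]=[CH2:4].FC[CH:3]=[O:9]>>CO[C@H:7]1[CH:2]=[CH:8][CH2:4][O:9][C@H:3]1CF`. The methoxy group sits on C7. C7 is bonded to C2, C2 to C8, and C8 to C4. C4 is a plain methylene end. C3 is the aldehyde carbon, it carries the fluoromethyl group, and O9 is its carbonyl oxygen. Two bonds must form: C7-C3 and C4-O9. The product holds a ring of six atoms. C3-O9 drops to a single bond. C7-C2 and C8-C4 drop to single bonds, and C2-C8 rises to a double bond. The step drawn here, read from left to right, is a hetero-Diels-Alder reaction of a diene with a heterodienophile.

What barrier should I brace for? The forecaster reasoned that the fluoromethyl group would make the aldehyde a better partner. It thought the carbonyl a weaker dienophile than an alkene, and it expected some repulsion from the oxygen lone pairs during the approach. For the overall energy, the forecaster reasoned that two pi bonds would be traded for two new single bonds. It expected the lost conjugation between the diene and the methoxy oxygen to reduce the gain. It expected an exothermic step all the same.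

Now I fix my yardstick. The level is ωB97M-V/def2-TZVP//B3LYP-D3(BJ)/def2-SVP in the gas phase, the energies are given in electronic energy and a barrier is counted from the separated molecules, unless something else is named. The calculation gives a barrier of 26.8 kcal/mol at ωB97M-V/def2-TZVP//B3LYP-D3(BJ)/def2-SVP in the gas phase, in electronic energy, above the separated molecules. The blind forecast of 24.0 kcal/mol for the barrier in electronic energy above the separated molecules at ωB97M-V/def2-TZVP//B3LYP-D3(BJ)/def2-SVP in the gas phase was 2.8 kcal/mol too low.

I commit to that number as my base and change the kind of energy one move at a time. With zero-point energy I reach a barrier of 29.4 kcal/mol at ωB97M-V/def2-TZVP//B3LYP-D3(BJ)/def2-SVP in the gas phase, in electronic energy with zero-point energy, above the separated molecules. Enthalpy brings a barrier of 28.1 kcal/mol at ωB97M-V/def2-TZVP//B3LYP-D3(BJ)/def2-SVP in the gas phase, in enthalpy, above the separated molecules.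

The free energy of activation is the free-energy difference between the saddle point and the starting state, the quantity that enters a rate. Here I arrive at a barrier of 43.3 kcal/mol at ωB97M-V/def2-TZVP//B3LYP-D3(BJ)/def2-SVP in the gas phase, in free energy (harmonic, 1 atm), above the separated molecules. Treating the low modes separately, I write down a barrier of 43.5 kcal/mol at ωB97M-V/def2-TZVP//B3LYP-D3(BJ)/def2-SVP in the gas phase, in free energy (low modes after Grimme, 1 atm), above the separated molecules. The standard state is the final switch. It leaves me with a barrier of 41.4 kcal/mol at ωB97M-V/def2-TZVP//B3LYP-D3(BJ)/def2-SVP in the gas phase, in free energy (harmonic, 1 M), above the separated molecules. With both switches thrown I have a barrier of 41.6 kcal/mol at ωB97M-V/def2-TZVP//B3LYP-D3(BJ)/def2-SVP in the gas phase, in free energy (low modes after Grimme, 1 M), above the separated molecules.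

Now the zero. The two partners also form a complex at the reactant end of the path. From that minimum I read a barrier of 30.1 kcal/mol at ωB97M-V/def2-TZVP//B3LYP-D3(BJ)/def2-SVP in the gas phase, in electronic energy, above the complex of the two partners. In free energy the same zero carries a barrier of 34.8 kcal/mol at ωB97M-V/def2-TZVP//B3LYP-D3(BJ)/def2-SVP in the gas phase, in free energy (harmonic, 1 atm), above the complex of the two partners. How far apart do the two zeros lie? Counted from the complex of the two partners the barrier in electronic energy at B3LYP-D3(BJ)/def2-SVP in the gas phase is 5.8 kcal/mol higher than counted from the separated molecules. Keep basis-set superposition in mind: with a double-zeta basis, partners that sit close use each other's basis functions, so the complex and the saddle point both come out a few kcal/mol too low relative to the separated molecules.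

Where does the step lead? The path closes with a -14.5 kcal/mol reaction energy at ωB97M-V/def2-TZVP//B3LYP-D3(BJ)/def2-SVP in the gas phase, in electronic energy, between the minima at the two ends of the path. I also note a -21.8 kcal/mol reaction energy at ωB97M-V/def2-TZVP//B3LYP-D3(BJ)/def2-SVP in the gas phase, in electronic energy, between the separate, relaxed molecules of the two sides. The blind forecast of -20.0 kcal/mol for the reaction energy in electronic energy between the separate, relaxed molecules of the two sides at ωB97M-V/def2-TZVP//B3LYP-D3(BJ)/def2-SVP in the gas phase was 1.8 kcal/mol too high, which counts as a hit.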